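A: The forecaster thought of one step with no intermediate on seeing these structures: `Fc1ccc[c:2]2c1[c:4]([C:3](=[O:9])[O-:6])[n:8][o:10]2>>[O:9]=[C:3]=[O:6].Fc1ccc[c:2]([O-:10])c1[C:4]#[N:8]`.

B: How is that step classed?

A: As drawn, from left to right, this step is a Kemp decarboxylation, in which a 1,2-benzisoxazole-3-carboxylate loses carbon dioxide in one step as the N-O bond breaks.

B: What does the drawing give us?

A: The reactant has a five-membered ring fused to a benzene ring. That ring holds C4, N8, O10, C2 and one fused carbon without a label. C3 is the carboxylate carbon, bonded to C4. The fluorine stands on the benzene carbon next to the fused carbon that bears C4. Two bonds break, C3-C4 and N8-O10. C3 leaves as carbon dioxide, C4 and N8 end as the cyano group, and O10 ends as an oxygen with a negative charge on the benzene ring.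

B: How would the electrons move?

A: The forecaster pictured the electrons of C3-C4 flowing through C4 and N8 into the cyano group. The negative charge would end up on O10.

B: And the height of the barrier?

A: The forecaster reasoned that the carboxylate would be a ready donor of carbon dioxide. It argued that the fluorine would stabilise the growing charge on O10. Both effects should put the barrier below that of a carboxylate with no such help.

B: What about the two lengths?

A: The forecaster judged carbon dioxide loss to be the leading motion. C3-C4 should be largely broken before the ring had opened, since the carboxylate would already be loaded with charge and the growing cyano group would be a good sink. N8-O10 should stretch less, since it would cleave in response to the electron flow from C3-C4.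

B: Where on the path would the saddle point lie?

A: Charge should be spread over both fragments there. The forecaster concluded that the transition state would be central.

B: Then the calculation. Energies first?

A: Energies are given in electronic energy at ωB97M-V/def2-TZVP//B3LYP-D3(BJ)/ma-def2-SVP (with p functions on hydrogen) in a conductor-like polarizable continuum model of acetonitrile, unless something else is named, and a barrier is counted from the reactant at its lowest located minimum; the geometries were optimised in that medium too. For the whole step the calculation has a reaction energy in electronic energy between the separate, relaxed molecules of the two sides at ωB97M-V/def2-TZVP//B3LYP-D3(BJ)/ma-def2-SVP (with p functions on hydrogen) in a conductor-like polarizable continuum model of acetonitrile that comes to -26.2 kcal/mol.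

B: And the climb?

A: The step has a 26.1 kcal/mol barrier in electronic energy above the reactant at its lowest located minimum at ωB97M-V/def2-TZVP//B3LYP-D3(BJ)/ma-def2-SVP (with p functions on hydrogen) in a conductor-like polarizable continuum model of acetonitrile. The blind forecast of 17.0 kcal/mol for the barrier in electronic energy above the reactant at its lowest located minimum at ωB97M-V/def2-TZVP//B3LYP-D3(BJ)/ma-def2-SVP (with p functions on hydrogen) in a conductor-like polarizable continuum model of acetonitrile lies 9.1 kcal/mol under the calculated value.

B: Now the bond to the departing carbon.

A: In the optimised structures the path has C3-C4 measuring 1.53 Å at the reactant end of the path, then C3-C4 measuring 1.82 Å at the transition state. The forecast of 2.05 Å for C3-C4 is 0.23 Å longer than the calculated value.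

B: And the ring bond?

A: Here the path has N8-O10 measuring 1.42 Å at the reactant end of the path, then N8-O10 measuring 2.08 Å at the transition state. The forecast of 1.75 Å for N8-O10 is 0.33 Å shorter than the calculated value.

B: What moves in the saddle mode?

A: The saddle point carries a single imaginary frequency of 425i cm-1. Of the stretching of the two breaking bonds in the imaginary mode, C3-C4 makes up 47%.

B: Where does the charge go on the ring oxygen?

A: Bond orders are Wiberg bond orders in the IAO basis and charges are IAO charges, at B3LYP-D3(BJ)/ma-def2-SVP (with p functions on hydrogen). The charge runs from -0.21 e on O10 at the reactant end of the path to -0.50 e on O10 at the transition state.

B: What about the bonds around the two fragments?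

A: At the saddle point the calculation has a bond order of 1.67 for O6-C3 and a bond order of 1.67 for O9-C3. In the other fragment stand a bond order of 2.13 for C4-N8 and a bond order of 1.35 for O10-C2.

B: And the two bonds that break?

A: The bond order of N8-O10 at the transition state, 0.38, is smaller than that of C3-C4, 0.49. C3-C4 has covered 45% of the way to its product bond order at the transition state, and N8-O10 has covered 64% of the way to its product bond order. At the transition state, N8-O10 is further along than C3-C4. The forecaster's guess that carbon dioxide loss would lead does not hold.

B: How does the whole path read?

A: Along the path the bonds change in one stage, with a synchronicity of 0.82 at the transition state. On average the two breaking bonds stand at 54% of their change in bond order at the transition state. The blind forecast that the transition state would be central holds: the saddle point is central.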